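`C[C:7](=[C:1](O)O)[CH:8](N)[CH2:2][CH3:3]`

Two hydroxyl groups sit on C1, which is double-bonded to C7; C7 also bears a methyl group, and next to it C8 bears an amino group, one hydrogen and an ethyl chain made of C2 and C3. The step, with its reacting atoms labelled, is `C[C:7](=[C:1](O)O)[CH:8](N)[CH2:2][CH3:3]>>C/[C:7]([CH:1](O)O)=[CH:8]\N.[CH2:3]=[CH2:2]`. What changes in this step is this: a carbon-hydrogen bond forms, a carbon-carbon bond breaks, a carbon-hydrogen bond breaks, two carbon-carbon single bonds become double bonds and a carbon-carbon double bond becomes a single bond; the class of this step holds steps that start from one molecule, taken from two public data sets and computed anew, that share one pattern of such changes with it. The sorting looks at the changing bonds and at which of them share an atom, at nothing beyond in the molecule; the members hold up to 10 non-hydrogen atoms.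

Which hydrogen moves, and to which atom? H3 starts on C3, the methyl end of the ethyl chain. C3-H3 breaks and C1-H3 forms, which places H3 on the carbon with the two hydroxyl groups.

Which carbon-carbon bonds change? C8-C2 breaks and cuts the ethyl chain off C8. C2-C3 rises to a double bond, C8-C7 rises to a double bond, and C1-C7 drops to a single bond.

How are the reacting atoms linked at the saddle point? There C1, C7, C8, C2, C3 and H3 form a ring of six atoms.

What leaves the step? One product is ethene, from C2 and C3. The other is new in its carbon-carbon double bond between C7 and C8, with the amino group on C8, and in C1, which now bears the former H3 alongside the hydroxyl groups.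

Both barriers are electronic energies in the gas phase, counted from the minimum at the reactant end of the path, on geometries from B3LYP-D3(BJ)/def2-SVP. This step's barrier is 61.0 kcal/mol at B3LYP/def2-SVP and 59.9 kcal/mol at B3LYP-D3(BJ)/def2-SVP: it moves by -1.1 kcal/mol. The class's own record, 50 steps computed alike: a median move of -1.0 kcal/mol, eight of ten from -1.5 kcal/mol to -0.2 kcal/mol: this step lies inside that span. A next step of this class computed alike: its barrier at B3LYP/def2-SVP plus the class's median, give or take 0.8 kcal/mol, is what to expect at B3LYP-D3(BJ)/def2-SVP: it held in eight of ten or more of these steps. If nothing is added, this step's barrier at B3LYP/def2-SVP is 1.1 kcal/mol off the one at B3LYP-D3(BJ)/def2-SVP; with the median added the sum reads 60.0 kcal/mol and misses by 0.1 kcal/mol: within the allowance. This step is itself among the 50 steps counted.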